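Groups at the reacting atoms of `C[C@H:8](N)[NH:5][C:2](=O)O`, read straight off the drawing: C8 is a stereocentre carrying a methyl group, an amino group, the hydrogen H8 and N5. N5 links that carbon to C2 and bears one hydrogen of its own. C2 is the carbon of a carbamic acid: it bears a carbonyl oxygen, a hydroxyl group and N5, and no hydrogen at all. One molecule goes in, two come out, and no other molecule is drawn: `C[C@H:8](N)[NH:5][C:2](=O)O>>[H]/[N:5]=[C:8](\C)N.O=[CH:2]O`. What is called its class here: steps of two public data sets, computed anew, whose bonds form, break and change in order between the same elements and in the same pattern as this one's.

Two bonds break in this step, C8-H8 and N5-C2. One bond forms, C2-H8, and this puts H8 on the carbon that N5 is parting from. C8-N5 rises to a double bond. At the saddle point the reacting atoms C2, N5, C8 and H8 form a ring of four atoms. Note for later: H8 is the only hydrogen that changes its partner; the hydrogen on N5 stays where it is, and so do the two on the amino group.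

The two fragments are an amidine, `[H]/[N:5]=[C:8](\C)N`, and formic acid, `O=[CH:2]O`. New in the amidine is the double bond between C8 and N5: C8 bears the methyl group, the amino group and N5, and is not a stereocentre there. New in formic acid is the hydrogen on C2, which sits beside the carbonyl oxygen and the hydroxyl group. Every atom of the reactant turns up in one of these two products.

Gas phase, electronic energies, barriers from the minimum at the reactant end of the path; the geometries come from B3LYP-D3(BJ)/def2-SVP. At M06-2X/def2-TZVP this step's barrier is 78.1 kcal/mol, at ωB97M-V/def2-TZVP 76.8 kcal/mol: a move by -1.3 kcal/mol. The class's own record, 86 steps computed alike: a median move of -1.1 kcal/mol, eight of ten from -2.0 kcal/mol to -0.3 kcal/mol: this step lies inside that span. For a next step of this class computed alike: add the class's median to the barrier at M06-2X/def2-TZVP and allow for 0.9 kcal/mol: in eight of ten or more of these steps the sum lay that near the barrier at ωB97M-V/def2-TZVP. For this step too the sum came within the allowance: 77.0 kcal/mol, 0.2 kcal/mol from its barrier at ωB97M-V/def2-TZVP; without the median added the miss is 1.3 kcal/mol; this step is one of the 86 steps counted.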